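What did the forecaster think first on seeing these two structures? The drawing: `C[C:7](=[O:5])/[CH:6]=[CH:4]\[O:8][C:2](=O)c1ccccc1F>>C/[C:7]([O:5][C:2](=O)c1ccccc1F)=[CH:6]/[CH:4]=[O:8]`. As drawn, from left to right, this step is a 1,5-shift of an acyl group between the two oxygens of an enol ester of a 1,3-dicarbonyl compound. The forecaster reasoned that the cis arrangement of the chain would bring O5 close to C2.

What can be read off the drawing without any forecast? C2 is the carbonyl carbon of the fluorinated benzoyl group. On the left it is bonded to O8, and O8 sits on C4 of a chain that runs through C6 to C7, which carries the ketone oxygen O5. On the right C2 is bonded to O5. O5-C2 forms and O8-C2 breaks. Along the chain, C4-O8 rises to a double bond and C7-C6 rises to a double bond, while O5-C7 drops to a single bond and C6-C4 drops to a single bond.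

What would set the height of the barrier? The forecaster reasoned that O5 would attack C2 while the O8-C2 bond loosened. It judged O5 to be a modest nucleophile aided by the conjugation of the chain. It reasoned that the ortho fluorine should make C2 more electrophilic. The forecaster reasoned that one carbonyl would be lost as another was made, and it guessed a figure for the barrier from that balance. Both partial bonds would be carbon-oxygen bonds of similar character, so the forecaster expected the two distances to be close to each other. It guessed a length for each. The forecaster expected a central transition state.

Now the climb itself, and the terms on which it can be stated. What follows is free energy (low modes after Grimme, 1 M) at ωB97M-V/def2-TZVP on geometries from B3LYP-D3(BJ)/def2-SVP in the gas phase wherever nothing else is named, with each barrier counted from the reactant at its lowest located minimum. Does the answer depend on the method chosen? With the saddle point and the minima on both sides kept as optimised at B3LYP-D3(BJ)/def2-SVP, the barrier in free energy (low modes after Grimme, 1 M) above the reactant at its lowest located minimum in the gas phase comes to 16.6 kcal/mol at B3LYP-D3(BJ)/def2-SVP, 16.7 kcal/mol at PBE0-D3(BJ)/def2-SVP, 18.7 kcal/mol at ωB97X-D/6-311+G(d,p), 19.5 kcal/mol at ωB97X-D/def2-TZVP and 17.7 kcal/mol at ωB97M-V/def2-TZVP. The blind forecast of 23.0 kcal/mol for the barrier in free energy (low modes after Grimme, 1 M) above the reactant at its lowest located minimum at ωB97M-V/def2-TZVP//B3LYP-D3(BJ)/def2-SVP in the gas phase was 5.3 kcal/mol too high.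

How do the two ends of the path compare? Between them stands a 2.6 kcal/mol reaction energy in free energy (low modes after Grimme, 1 M) between the separate, relaxed molecules of the two sides at ωB97M-V/def2-TZVP//B3LYP-D3(BJ)/def2-SVP in the gas phase.

What kind of point lies at the top? The optimised structure has a single imaginary frequency of 386i cm-1, and the path runs in one stage.

Next, the bond that has to break. The path takes it from an O8-C2 distance of 1.39 Å at the reactant end of the path to an O8-C2 distance of 1.72 Å at the transition state. The forecast of 1.95 Å for O8-C2 was 0.23 Å too long.

And its partner, the bond that has to form? The path has an O5-C2 distance of 1.38 Å at the product end of the path and, on the way there, an O5-C2 distance of 1.72 Å at the transition state. The forecast of 1.90 Å for O5-C2 was 0.18 Å too long.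

Lengths alone leave open how far the change has gone, and that question needs a scale. Bond orders are Wiberg bond orders in the IAO basis and charges are IAO charges, at B3LYP-D3(BJ)/def2-SVP. Around the migrating carbon the calculation has O5-C2 with a bond order of 0.49 at the transition state and O8-C2 with a bond order of 0.50. The ketone end of the chain shows O5-C7 with a bond order of 1.41 and C7-C6 with a bond order of 1.33. The aldehyde end shows C6-C4 with a bond order of 1.40 and C4-O8 with a bond order of 1.43.

What do the two oxygens carry along the way? The charges run from -0.42 e on O5 at the reactant end of the path to -0.37 e on O5 at the transition state. On the other oxygen they run from -0.30 e on O8 at the reactant end of the path to -0.35 e on O8 at the transition state.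

Where, then, does the saddle point stand between the two ends? O5-C2 has made 49% of its change in bond order, and O8-C2 has made 50% of its change in bond order. On average the two forming and breaking bonds stand at 49% of their change in bond order. In the motion across the top, O5-C2 makes up 46% of the stretching of the two forming and breaking bonds in the imaginary mode, and O8-C2 makes up 54% of the stretching of the two forming and breaking bonds in the imaginary mode. Along the path O8-C2 and O5-C2 change together. The blind forecast that the transition state would be central holds: the transition state is central.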